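Question: for the ring expansion `C=[C:9]1C[CH:4]1[N:7]=[C:1]=N>>[H]/N=[C:1]1/[N:7]=[CH:4]C[C:9]1=C`, how high is the barrier, how long are the two changing carbon-carbon bonds at the saddle point, and where does the transition state sit between the two sides?

The forecaster thought at once of a three-membered ring that should want to open. It reasoned that the opening, joined to the making of a conjugated cyclic amidine, would release a great deal of energy. That release, the forecaster argued, should pull the transition state toward the reactant side. Against this it reasoned that a carbon-carbon single bond would have to be broken, and that the ring and what it mistook for the allylic position of C9, which is in fact vinylic, would weaken this bond only in part. The forecaster pictured help from two sides: the exocyclic double bond should give C9 an allyl-like character (the same mistake, since C9 is part of that double bond and not next to it), and the lone pair of N7 should support C4. The middle carbon of the cumulated group was thought to accept a new bond readily. From this the forecaster concluded that the barrier would be that of an assisted shift of one centre across a heteroatom. It expected the breaking bond to be clearly stretched, and it expected the forming contact to be the longer of the two, since bond making to the linear carbon should come somewhat behind bond breaking. With the energy release set against the cost of breaking the bond, the forecaster judged that the transition state would be central.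

Now the structures as drawn. In the reactant `C=[C:9]1C[CH:4]1[N:7]=[C:1]=N`, C9 and C4 are two of the three ring atoms; C9 carries the exocyclic methylene group, and C4 carries N7, which is doubly bonded to C1. In the product `[H]/N=[C:1]1/[N:7]=[CH:4]C[C:9]1=C`, a five-membered ring holds C1, N7, C4, a methylene carbon and C9. Between the two pictures C9-C4 breaks and C1-C9 forms. C1-N7 drops to a single bond, and C4-N7 rises to a double bond. The four reacting atoms C9, C4, N7 and C1 make up a ring of four atoms at the transition state.

For the geometry of that four-membered arrangement the calculation gives C9-C4 at 1.74 Å and C1-C9 at 1.94 Å at the transition state. A word on terms: by bond order is meant the Wiberg bond order in the IAO basis, by charge the IAO charge, at B3LYP-D3(BJ)/def2-SVP on the data set's geometries. The two carbon-carbon bonds show a bond order of 0.56 for C9-C4 at the transition state and a bond order of 0.44 for C1-C9. On how far each has come: C9-C4 has made 44% of its change in bond order, and C1-C9 has made 44% of its change in bond order. The two bonds to nitrogen show a bond order of 1.47 for C1-N7 and a bond order of 1.21 for C4-N7. The charges found there are C9 with a charge of -0.08 e, C1 with a charge of 0.29 e and C4 with a charge of 0.11 e.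

The energies need a convention: unless something else is named, an energy here is an electronic energy at B3LYP-D3/TZVP in the gas phase, and a barrier is counted from the reactant as the data set optimised it on its own. The RGD1 data set gives the energies, at B3LYP-D3/TZVP; ours, on the set's geometries, are the bond orders and charges, at B3LYP-D3(BJ)/def2-SVP; the set assigned the saddle point to this reaction with a trained classifier, and it reports no path followed from it at a DFT level. The data set lists this step in the opposite direction: the side told here as the reactant is the one that it lists as the product, and the barrier told here is counted from the data set's own energies of the saddle point and of that side. For the climb the calculation gives a barrier in electronic energy at B3LYP-D3/TZVP in the gas phase (above the reactant as the data set optimised it on its own) that comes to 53.9 kcal/mol. Between the two sides it gives a reaction energy of -34.6 kcal/mol in electronic energy at B3LYP-D3/TZVP in the gas phase (between the molecules of the two sides, each as the data set optimised it on its own). For the way back it gives a reverse barrier of 88.6 kcal/mol in electronic energy at B3LYP-D3/TZVP in the gas phase (above the product as the data set optimised it on its own).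

The verdicts, item by item. On the barrier: the blind forecast of 27.0 kcal/mol for the barrier in electronic energy at B3LYP-D3/TZVP in the gas phase (above the reactant as the data set optimised it on its own) came out 26.9 kcal/mol too low. On the breaking bond: the blind forecast of 2.02 Å for C9-C4 at the transition state came out 0.28 Å too long. On the forming bond: the forecast of 2.20 Å for C1-C9 came out 0.26 Å too long. On the position of the saddle point: the blind forecast that the transition state would be central holds: this is a central transition state.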